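`CCO[C:8]1=[C:5](C(F)(F)F)[C@@H:2]2CC[C@H:3]1[C:7]2=[O:1]`

Two bonds have to break, C2-C7 and C3-C7, and I read them off `CCO[C:8]1=[C:5](C(F)(F)F)[C@@H:2]2CC[C@H:3]1[C:7]2=[O:1]>>CCO[C:8]1=[CH:3]CC[CH:2]=[C:5]1C(F)(F)F.[C-:7]#[O+:1]`. As drawn, from left to right, this step is a cheletropic loss of carbon monoxide from a cyclic ketone to a diene. C7 is the carbonyl carbon that bridges C2 and C3. It leaves with O1 still attached, as carbon monoxide. C2-C5 rises to a double bond. C8-C3 rises to a double bond. C5-C8 drops to a single bond. C7-O1 rises to a triple bond. The ethoxy group stays on C8, and the trifluoromethyl group stays on C5. What remains is a six-membered ring with two double bonds. So I have one molecule going in and two coming out.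

Now my questions. How high is the saddle point? From which starting point do I count it? How far does the number move when the level changes on the same geometries? What does a continuum do to it? I take these in turn.

I need a convention before any energy: what follows is electronic energy at ωB97M-V/def2-TZVP on geometries from B3LYP-D3(BJ)/def2-SVP in the gas phase, with each barrier counted from the reactant at its lowest located minimum, wherever nothing else is named. The calculation gives this saddle point a barrier of 38.5 kcal/mol at ωB97M-V/def2-TZVP//B3LYP-D3(BJ)/def2-SVP in the gas phase, in electronic energy, above the reactant at its lowest located minimum.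

Next, the zero. The minimum at the reactant end of the path is a starting point of its own, and I keep it apart. The same saddle point then carries a barrier of 37.9 kcal/mol at ωB97M-V/def2-TZVP//B3LYP-D3(BJ)/def2-SVP in the gas phase, in electronic energy, above the minimum at the reactant end of the path.

Now I hold the structures still and change the level. On the geometries optimised at B3LYP-D3(BJ)/def2-SVP, the saddle point's and those of the minima on both sides, the barrier in electronic energy above the reactant at its lowest located minimum in the gas phase comes to 35.9 kcal/mol at B3LYP-D3(BJ)/def2-SVP, 41.2 kcal/mol at ωB97X-D/6-311+G(d,p), 40.4 kcal/mol at ωB97X-D/def2-TZVP and 38.5 kcal/mol at ωB97M-V/def2-TZVP. I write down each shift against the geometry's own level. First, with B3LYP-D3(BJ)/def2-SVP as the reference, ωB97X-D/6-311+G(d,p)//B3LYP-D3(BJ)/def2-SVP gives a barrier, counted from the reactant at its lowest located minimum, that is 5.3 kcal/mol higher, in electronic energy in the gas phase. Then, with B3LYP-D3(BJ)/def2-SVP as the reference, ωB97X-D/def2-TZVP//B3LYP-D3(BJ)/def2-SVP gives a barrier, counted from the reactant at its lowest located minimum, that is 4.5 kcal/mol higher, in electronic energy in the gas phase.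

Solvent comes at the end, with four continuum treatments, and I take them one by one. At B3LYP-D3(BJ)/def2-SVP, in electronic energy, a conductor-like polarizable continuum model of toluene in place of the gas phase moves the barrier, counted from the reactant at its lowest located minimum, by 0.2 kcal/mol: the two values count as about the same. Next, at B3LYP-D3(BJ)/def2-SVP, in electronic energy, the SMD (solvation model based on density) continuum model of toluene in place of the gas phase raises the barrier, counted from the reactant at its lowest located minimum, by 1.7 kcal/mol. Then, at B3LYP-D3(BJ)/def2-SVP, in electronic energy, a conductor-like polarizable continuum model of acetonitrile in place of the gas phase moves the barrier, counted from the reactant at its lowest located minimum, by 0.2 kcal/mol: the two values count as about the same. Finally, at B3LYP-D3(BJ)/def2-SVP, in electronic energy, the SMD (solvation model based on density) continuum model of acetonitrile in place of the gas phase raises the barrier, counted from the reactant at its lowest located minimum, by 1.4 kcal/mol.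

That leaves where the step leads. The step has a 4.4 kcal/mol reaction energy at ωB97M-V/def2-TZVP//B3LYP-D3(BJ)/def2-SVP in the gas phase, in electronic energy, between the minima at the two ends of the path. It also has a 6.3 kcal/mol reaction energy at B3LYP-D3(BJ)/def2-SVP in the gas phase, in electronic energy, between the minima at the two ends of the path.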